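The nitrone `[CH2:3]=[N+:5]([O-:9])CC` has an ethyl group on N5, two hydrogens on C3 and a formal negative charge on O9, with the formal positive charge on N5. The alkyne `[CH:2]#[C:4]CC(=O)OCC` has two different ends: C2 bears one hydrogen, while C4 bears a methylene that carries the ethyl ester group, so the ester stands one atom removed from the triple bond. The two partners can meet in two orientations, and each closes a ring of five atoms that holds N5 bonded to O9. In the substituted carbon at oxygen path, drawn as `CC[N+:5](=[CH2:3])[O-:9].CCOC(=O)C[C:4]#[CH:2]>>CCOC(=O)C[C:4]1=[CH:2][CH2:3][N:5](CC)[O:9]1`, C3-C2 forms and O9-C4 forms, and the ring of `CCOC(=O)C[C:4]1=[CH:2][CH2:3][N:5](CC)[O:9]1` places the ester arm on the carbon bonded to O9. In the substituted carbon at carbon path, C3-C4 forms and O9-C2 forms, giving `CCOC(=O)C[C:4]1=[CH:2][O:9][N:5](CC)[CH2:3]1`, where the arm sits on the carbon bonded to C3. On either path C3-N5 drops to a single bond and the triple bond becomes the ring double bond.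

The forecaster reasoned that the ester group would act on the triple bond only weakly through the saturated carbon. It reasoned that the arm would behave like a plain alkyl group and would nudge the larger lobe of the empty orbital toward C4, favouring bonding of O9 to C4. The forecaster argued that an arm next to oxygen would also stay apart from the ethyl group on nitrogen. The forecaster expected that the substituted carbon at oxygen path would have the lower barrier, and that a definite gap would separate the two barriers.

Energies are given in electronic energy at ωB97M-V/def2-TZVP//B3LYP-D3(BJ)/def2-SVP in the gas phase and a barrier is counted from the separated molecules, unless something else is named. On the order of the two barriers, the blind forecast that the substituted carbon at oxygen path would have the lower barrier holds: the barrier in electronic energy above the separated molecules at ωB97M-V/def2-TZVP//B3LYP-D3(BJ)/def2-SVP in the gas phase on the substituted carbon at oxygen path, 8.6 kcal/mol, is lower than that on the substituted carbon at carbon path, 11.5 kcal/mol. The blind forecast of 2.0 kcal/mol for the gap by which the substituted carbon at oxygen path would lie below the other, both barriers taken in electronic energy above the separated molecules at ωB97M-V/def2-TZVP//B3LYP-D3(BJ)/def2-SVP in the gas phase, came out 0.9 kcal/mol too small, which counts as a hit. In the calculation, the barrier in electronic energy above the separated molecules at ωB97M-V/def2-TZVP//B3LYP-D3(BJ)/def2-SVP in the gas phase of the substituted carbon at carbon path lies 2.9 kcal/mol above that of the substituted carbon at oxygen path, and the substituted carbon at oxygen path is favoured over the substituted carbon at carbon path, of the paths computed.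

The next question is how far the new bonds have come at each transition state, where the reacting atoms form a ring of five atoms. By bond order is meant the Wiberg bond order in the IAO basis, by charge the IAO charge, at B3LYP-D3(BJ)/def2-SVP. The transition state is early in both paths. C3-C2 has covered 36% of the way to its product bond order at the transition state of the substituted carbon at oxygen path, and O9-C4 has covered 27% of the way to its product bond order. C3-C4 has covered 34% of the way to its product bond order at the transition state of the substituted carbon at carbon path, and O9-C2 has covered 30% of the way to its product bond order. C3-C4 and O9-C2 are about equally far along at the transition state of the substituted carbon at carbon path.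

The charges can be compared atom by atom, starting from the carbon end of the nitrone. The charge on C3 at the transition state of the substituted carbon at oxygen path, -0.18 e, and that at the transition state of the substituted carbon at carbon path, -0.19 e, are about the same. At the oxygen end, the charge on O9 at the transition state of the substituted carbon at oxygen path, -0.46 e, is more negative than that at the transition state of the substituted carbon at carbon path, -0.43 e. The alkyne carbons differ in the partner each one meets. On the substituted carbon at oxygen path the calculation shows a charge of -0.26 e on C2 at the transition state of the substituted carbon at oxygen path and a charge of 0.03 e on C4. On the substituted carbon at carbon path it shows a charge of -0.16 e on C2 at the transition state of the substituted carbon at carbon path and a charge of -0.09 e on C4.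

The two ring products can also be set against each other. For these rings, the reaction energy in electronic energy between the separate, relaxed molecules of the two sides at ωB97M-V/def2-TZVP//B3LYP-D3(BJ)/def2-SVP in the gas phase on the substituted carbon at oxygen path, -54.2 kcal/mol, is lower than that on the substituted carbon at carbon path, -51.6 kcal/mol. The barriers can be read a second time from the method used for the geometries. There, the barrier in electronic energy above the separated molecules at B3LYP-D3(BJ)/def2-SVP in the gas phase on the substituted carbon at oxygen path, 3.1 kcal/mol, is lower than that on the substituted carbon at carbon path, 6.1 kcal/mol.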